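What did the forecaster have in hand, and what was missing? It had the two drawn structures, the list of bonds that change, and the question. It had no length, no bond order and no energy from any calculation.

The drawn structures tell this much. The reactant `C=[C:7]=[c:3]1[c:9](=O)[c:2]1=C` holds a ring of three carbons, C3, C9 and C2. C9 bears the oxygen, C2 bears a methylene group, and C3 bears a chain of two further carbons that begins at C7. The product `C=[C:7]1[C:3](=[C:9]=O)[C:2]1=C` again holds a ring of three carbons, now C7, C3 and C2, and C9 stands outside it with its oxygen. To get from one to the other, C2-C7 forms and C9-C2 breaks.

How did the forecaster go on from there? The forecaster pictured C7 swinging toward C2 while the ring bond from C9 to C2 stretched and gave way. The forecaster reasoned that the continuous pi system should let the electrons reorganise in a single event. It thought the reactant ring uncomfortable with its three exocyclic double bonds, and it thought the oxygen-bearing cumulene of the product the more comfortable arrangement. The forecaster therefore expected energy to be released, and it expected a barrier below that of rearrangements it judged related but unconjugated. For the saddle point it expected a partly made new bond and a clearly stretched old one. The forecaster argued that the release of energy should pull the saddle toward the reactant side, but that bond making and bond breaking would be roughly balanced. Its guess for the position was central.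

What has to be known next is the geometry of the saddle point. There the reacting atoms form a ring of four atoms. The new bond comes up for inspection: the optimised structure has C2-C7 measuring 1.95 Å at the transition state, against C2-C7 measuring 1.42 Å at the product end of the path. On this distance, the blind forecast of 2.10 Å for C2-C7 at the transition state came out 0.15 Å too long, which counts as a hit.

And the ring bond that has to go? The calculation finds C9-C2 measuring 1.45 Å at the reactant end of the path and then C9-C2 measuring 1.46 Å at the transition state. The forecast of 1.90 Å for C9-C2 came out 0.44 Å too long.

Lengths alone do not say how much bonding has changed, and that calls for a convention: charges are IAO charges and bond orders are Wiberg bond orders in the IAO basis, at B3LYP-D3(BJ)/def2-SVP. By that count the saddle point shows C2-C7 with a bond order of 0.41 at the transition state and C9-C2 with a bond order of 0.93. Set against the whole change of each bond, C2-C7 has made 37% of its change in bond order, and C9-C2 has made 9% of its change in bond order. Bond making is thus further ahead of bond breaking than the forecast of a rough balance suggested. As for the sequence, along the path C9-C2 lags behind C2-C7, and the path runs in one stage. The two bonds that only change their order can be asked about as well: the computed structure has C3-C7 with a bond order of 1.54 at the transition state and C9-C3 with a bond order of 1.11. How far along does the saddle point stand as a whole? On average the two forming and breaking bonds stand at 23% of their change in bond order. Where the saddle point lies on the path is thereby settled: the blind forecast that the transition state would be central does not hold: the saddle point is early.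

Only the energies remain, and an energy needs its terms fixed beforehand: unless something else is named, an energy here is an electronic energy at ωB97M-V/def2-TZVP on geometries from B3LYP-D3(BJ)/def2-SVP in the gas phase, and a barrier is counted from the minimum at the reactant end of the path. Which way does the step go from end to end? The two minima are linked by a reaction energy in electronic energy between the minima at the two ends of the path at ωB97M-V/def2-TZVP//B3LYP-D3(BJ)/def2-SVP in the gas phase that comes to -15.3 kcal/mol. How high is the climb, and does the answer depend on the method? On the geometry's own method the computation yields a barrier of 37.6 kcal/mol in electronic energy above the minimum at the reactant end of the path at B3LYP-D3(BJ)/def2-SVP in the gas phase. A second functional returns a barrier of 32.0 kcal/mol in electronic energy above the minimum at the reactant end of the path at M06-2X/def2-TZVP//B3LYP-D3(BJ)/def2-SVP in the gas phase. The reference method of this text arrives at a barrier of 32.9 kcal/mol in electronic energy above the minimum at the reactant end of the path at ωB97M-V/def2-TZVP//B3LYP-D3(BJ)/def2-SVP in the gas phase. Against that height, the blind forecast of 25.0 kcal/mol for the barrier in electronic energy above the minimum at the reactant end of the path at ωB97M-V/def2-TZVP//B3LYP-D3(BJ)/def2-SVP in the gas phase came out 7.9 kcal/mol too low.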